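In the sulfine `Clc1ccc(/[CH:9]=[S+:2]/[O-:6])cc1`, the carbon C9 carries one hydrogen and a para-chlorophenyl ring and is doubly bonded to S2, and S2 bears the terminal oxygen O6. As drawn, S2 has a positive formal charge and O6 a negative one, and the aryl ring and O6 stand trans across C9-S2. The chlorine sits on the ring carbon opposite the one attached to C9. The other molecule, `c1coc([C:5]#[CH:8])n1`, is a terminal alkyne. In its triple bond C8-C5, C8 carries a hydrogen and C5 carries an oxazole ring, a five-membered ring attached through the carbon that lies between its oxygen and its nitrogen.

The two molecules combine and no atom is lost. The new bond C9-C8 forms between the hydrogen-bearing carbon of the sulfine and the hydrogen-bearing end of the alkyne. In the same step, O6-C5 forms between the oxygen end of the sulfine and the substituted alkyne carbon. C9-S2 drops to a single bond, and the triple bond C8-C5 becomes a double bond. The formal charges on S2 and O6 are absent from the drawn product.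

That product, `Clc1ccc([C@H:9]2[S:2][O:6][C:5](c3ncco3)=[CH:8]2)cc1`, contains a five-membered ring that runs through C9, S2, O6, C5 and C8 and closes back to C9. Sulfur and oxygen are neighbours in this ring. C9 holds four different substituents: its hydrogen, the para-chlorophenyl ring, S2 and C8. The product is drawn with a single configuration at this carbon. The oxazole ring stays on C5, which is now bonded to O6 and doubly bonded to C8, and C8 keeps its hydrogen. The chlorophenyl ring thus ends up on the carbon bonded to sulfur, and the oxazole ring on the carbon bonded to oxygen.

A card of this reaction's class is counted over 44 reactions that we have computed ourselves, each with a path that joins its two ends; each is, as drawn, a 1,3-dipolar cycloaddition of a sulfine (a thiocarbonyl oxide) to an alkyne; all of them are computed here along the path that bonds the substituted carbon of the alkyne to the oxygen end of the dipole, and vary in the group trans to the oxygen on the thiocarbonyl S-oxide's hydrogen-bearing carbon and in the group on the triple bond; of this reaction the same holds, and the card was counted without it. A barrier counts from the separated molecules; all energies are electronic, at ωB97M-V/def2-TZVP//B3LYP-D3(BJ)/def2-SVP in the gas phase. The card's barriers have a median of 17.9 kcal/mol, which is the card's estimate for this reaction; eight of ten lie between 15.9 kcal/mol and 20.4 kcal/mol. The card's test on itself: each member is left out in turn and given the median of the others; the mean absolute error is 1.3 kcal/mol, and 75% of the estimates lie within two kcal/mol. For this reaction the calculation gives a barrier of 18.4 kcal/mol. Against the card's middle eight tenths this barrier lies inside the span. The estimate is 0.5 kcal/mol too low; this miss is smaller than the card's mean error, 1.3 kcal/mol. At the saddle point, C9-C8 measures 2.06 Å to 2.24 Å in eight of ten of the card's reactions; the estimate, their median, is 2.10 Å, the calculated length 2.05 Å, 0.05 Å apart; O6-C5 measures 2.13 Å to 2.42 Å in eight of ten of the card's reactions; the estimate, their median, is 2.36 Å, the calculated length 2.40 Å, 0.04 Å apart. Which of the two forming bonds is the longer, the estimate has right: O6-C5. By how far its bonds have changed, this is an early transition state.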